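The ring of six reacting atoms at the saddle point of `F/[CH:9]=[CH:2]/[CH:6]=[CH2:8].O=C(C(F)(F)F)[C:1]1=[CH:4]CCC1>>O=C(C(F)(F)F)[C@:1]12CCC[C@H:4]1[CH2:8][CH:6]=[CH:2][C@@H:9]2F` runs C1, C4, C8, C6, C2, C9 and back to C1. The step drawn here, read from left to right, is a Diels-Alder reaction. The group on the reacting carbon of the ring sits under the diene's two inner atoms, and the ring that holds the reacting double bond points away from them.

Reading the structures: the diene `[CH2:8]=[CH:6]/[CH:2]=[CH:9]/F` has C8 as its methylene end and C9 as the carbon that bears fluorine, with C6 and C2 between them. The other molecule, `O=C([C:1]1=[CH:4]CCC1)C(F)(F)F`, has its double bond C4-C1 inside a ring of five carbons, and C1 carries a carbonyl group with a trifluoromethyl group on it. Two bonds form, C8-C4 and C9-C1. C4-C1, C8-C6 and C2-C9 each drop to a single bond, and C6-C2 gains double-bond character. In the product `O=C(C(F)(F)F)[C@:1]12CCC[C@H:4]1[CH2:8][CH:6]=[CH:2][C@@H:9]2F` fluorine is still on C9 and the carbonyl group still on C1, and a new six-membered ring shares the bond C4-C1 with the old ring of five.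

Now the energy side of this one saddle point. The saddle point and the minima on both sides were optimised at B3LYP-D3(BJ)/def2-SVP. Two further levels, M06-2X/def2-TZVP and ωB97X-D/6-311+G(d,p), are single points on those structures. What does going to each of them do to the barrier? How high is the barrier at each level? Convention for these notes: unless something else is named, an energy here is an electronic energy at B3LYP-D3(BJ)/def2-SVP in the gas phase and a barrier is counted from the separated molecules.

Shifts come before the barriers, one level after the other. With B3LYP-D3(BJ)/def2-SVP as the reference, M06-2X/def2-TZVP//B3LYP-D3(BJ)/def2-SVP gives a barrier, counted from the separated molecules, that is 7.5 kcal/mol higher, in electronic energy in the gas phase. Next in the row, with B3LYP-D3(BJ)/def2-SVP as the reference, ωB97X-D/6-311+G(d,p)//B3LYP-D3(BJ)/def2-SVP gives a barrier, counted from the separated molecules, that is 6.4 kcal/mol higher, in electronic energy in the gas phase.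

Now the heights themselves: the barrier in electronic energy above the separated molecules in the gas phase, always with the saddle point and the minima on both sides as optimised at B3LYP-D3(BJ)/def2-SVP, comes to 8.3 kcal/mol at B3LYP-D3(BJ)/def2-SVP, 15.8 kcal/mol at M06-2X/def2-TZVP and 14.7 kcal/mol at ωB97X-D/6-311+G(d,p).

And the reaction energy, level by level, for the step from the two molecules to the product? The geometry's own level gives a -38.7 kcal/mol reaction energy at B3LYP-D3(BJ)/def2-SVP in the gas phase, in electronic energy, between the separate, relaxed molecules of the two sides. Next comes a -37.6 kcal/mol reaction energy at M06-2X/def2-TZVP//B3LYP-D3(BJ)/def2-SVP in the gas phase, in electronic energy, between the separate, relaxed molecules of the two sides. The remaining level gives a -40.9 kcal/mol reaction energy at ωB97X-D/6-311+G(d,p)//B3LYP-D3(BJ)/def2-SVP in the gas phase, in electronic energy, between the separate, relaxed molecules of the two sides.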